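Start with the drawing: `C1CC12[CH:6]=[CH:9][CH:1]=[CH:2]2.Fc1cc(F)cc([CH:3]=[O:5])c1>>Fc1cc(F)cc([C@H:3]2[C@@H:6]3C4(CC4)[C@@H:2]([CH:1]=[CH:9]3)[O:5]2)c1`. C3 is the aldehyde carbon. It is double bonded to O5 and carries a phenyl ring with fluorine atoms at both meta positions. On the other partner, C2 and C6 are the two ends of the diene, and both sit right next to the spiro carbon that carries the cyclopropane ring. C6 is double bonded to C9, C2 is double bonded to C1, and a single bond joins C9 to C1.

The step drawn here, read from left to right, is a hetero-Diels-Alder reaction of a diene with a heterodienophile.

C6-C3 forms and C2-O5 forms. C3-O5 drops to a single bond, C6-C9 drops to a single bond, C1-C2 drops to a single bond, and C9-C1 rises to a double bond. At the transition state the reacting atoms form a ring of six atoms, and the path is endo.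

The forecaster reasoned that the strong carbonyl pi bond would make the aldehyde a poor partner for this diene. It expected the two fluorine atoms to help a little. The barrier should then stand clearly above that of an ordinary alkene partner, the forecaster concluded. For the whole step, the forecaster reasoned that losing the carbonyl pi bond would be costly. The aldehyde would also give up its conjugation with the ring. It expected the step to run downhill by less than a carbon-only cycloaddition.

Now for energies. What follows is electronic energy at ωB97M-V/def2-TZVP on geometries from B3LYP-D3(BJ)/def2-SVP in the gas phase, with each barrier counted from the separated molecules, wherever nothing else is named. The calculation gives a barrier that comes to 20.0 kcal/mol in electronic energy above the separated molecules at ωB97M-V/def2-TZVP//B3LYP-D3(BJ)/def2-SVP in the gas phase. The blind forecast of 27.0 kcal/mol for the barrier in electronic energy above the separated molecules at ωB97M-V/def2-TZVP//B3LYP-D3(BJ)/def2-SVP in the gas phase was 7.0 kcal/mol too high.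

That same saddle point can be quoted in other kinds of energy. Zero-point energy is the first correction, at a barrier that comes to 21.3 kcal/mol in electronic energy with zero-point energy above the separated molecules at ωB97M-V/def2-TZVP//B3LYP-D3(BJ)/def2-SVP in the gas phase. The enthalpy of activation is the enthalpy of the transition state minus that of the separated starting molecules. The next stop is a barrier that comes to 20.7 kcal/mol in enthalpy above the separated molecules at ωB97M-V/def2-TZVP//B3LYP-D3(BJ)/def2-SVP in the gas phase. For free energy the figure is a barrier that comes to 34.4 kcal/mol in free energy (harmonic, 1 atm) above the separated molecules at ωB97M-V/def2-TZVP//B3LYP-D3(BJ)/def2-SVP in the gas phase. The low-mode treatment brings a barrier that comes to 35.3 kcal/mol in free energy (low modes after Grimme, 1 atm) above the separated molecules at ωB97M-V/def2-TZVP//B3LYP-D3(BJ)/def2-SVP in the gas phase. Going over to the other standard state brings a barrier that comes to 32.5 kcal/mol in free energy (harmonic, 1 M) above the separated molecules at ωB97M-V/def2-TZVP//B3LYP-D3(BJ)/def2-SVP in the gas phase. With the low-mode treatment as well, that becomes a barrier that comes to 33.4 kcal/mol in free energy (low modes after Grimme, 1 M) above the separated molecules at ωB97M-V/def2-TZVP//B3LYP-D3(BJ)/def2-SVP in the gas phase.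

A chemist reading this will also want to compare methods on one set of structures. Side by side, the barrier in electronic energy above the separated molecules in the gas phase, always with the saddle point and the minima on both sides as optimised at B3LYP-D3(BJ)/def2-SVP, comes to 17.8 kcal/mol at B3LYP-D3(BJ)/def2-SVP, 26.0 kcal/mol at B3LYP/6-31G(d), 21.6 kcal/mol at M06-2X/def2-TZVP, 19.0 kcal/mol at ωB97X-D/def2-SVP and 20.0 kcal/mol at ωB97M-V/def2-TZVP. Taking the methods one at a time, with B3LYP-D3(BJ)/def2-SVP as the reference, B3LYP/6-31G(d)//B3LYP-D3(BJ)/def2-SVP gives a barrier, counted from the separated molecules, that is 8.2 kcal/mol higher, in electronic energy in the gas phase. Next, with B3LYP-D3(BJ)/def2-SVP as the reference, M06-2X/def2-TZVP//B3LYP-D3(BJ)/def2-SVP gives a barrier, counted from the separated molecules, that is 3.8 kcal/mol higher, in electronic energy in the gas phase. The third comparison is this: with B3LYP-D3(BJ)/def2-SVP as the reference, ωB97X-D/def2-SVP//B3LYP-D3(BJ)/def2-SVP gives a barrier, counted from the separated molecules, that is 1.2 kcal/mol higher, in electronic energy in the gas phase.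

Solvent comes last. The barrier, counted from the separated molecules, moves by 0.8 kcal/mol on the way from the gas phase into a conductor-like polarizable continuum model of acetonitrile, at B3LYP-D3(BJ)/def2-SVP, in electronic energy: the two values count as about the same. The barrier, counted from the separated molecules, rises by 1.8 kcal/mol on the way from the gas phase into the SMD (solvation model based on density) continuum model of acetonitrile, at B3LYP-D3(BJ)/def2-SVP, in electronic energy. The barrier, counted from the separated molecules, moves by 0.5 kcal/mol on the way from the gas phase into a conductor-like polarizable continuum model of toluene, at B3LYP-D3(BJ)/def2-SVP, in electronic energy: the two values count as about the same. The barrier, counted from the separated molecules, rises by 1.6 kcal/mol on the way from the gas phase into the SMD (solvation model based on density) continuum model of toluene, at B3LYP-D3(BJ)/def2-SVP, in electronic energy.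

That leaves where the step leads. The path ends with a reaction energy of -1.7 kcal/mol in electronic energy between the minima at the two ends of the path at ωB97M-V/def2-TZVP//B3LYP-D3(BJ)/def2-SVP in the gas phase. Beside it stands a reaction energy of 3.9 kcal/mol in electronic energy between the minima at the two ends of the path at B3LYP-D3(BJ)/def2-SVP in the gas phase. The calculation also has a reaction energy of -7.4 kcal/mol in electronic energy between the separate, relaxed molecules of the two sides at ωB97M-V/def2-TZVP//B3LYP-D3(BJ)/def2-SVP in the gas phase. The blind forecast of -8.0 kcal/mol for the reaction energy in electronic energy between the separate, relaxed molecules of the two sides at ωB97M-V/def2-TZVP//B3LYP-D3(BJ)/def2-SVP in the gas phase was 0.6 kcal/mol too low, which counts as a hit.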